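The groups at the reacting atoms can be read from the drawing `COC(=O)c1cccc([C:5]#[N+:2][S-:9])c1.Cl[C:6]#[CH:8]>>COC(=O)c1cccc(-[c:5]2[n:2][s:9][cH:8][c:6]2Cl)c1`: C5 carries a benzene ring, C6 a chlorine atom and C8 a hydrogen atom, while N2 and S9 carry no substituent. As drawn, from left to right, this step is a 1,3-dipolar cycloaddition of a nitrile sulfide to an alkyne.

In the nitrile sulfide, a chain of three atoms runs from C5 through N2 to S9. C5 is triple-bonded to N2, N2 bears a formal positive charge, and S9, the terminal atom of the chain, bears a formal negative charge. The benzene ring holds one further substituent, a methyl ester group, and one ring carbon lies between its point of attachment and that of C5. The ester group therefore stands on none of the reacting atoms. The alkyne is a two-carbon molecule in which C6 and C8 are joined by a triple bond, and its chlorine and hydrogen atoms are its only substituents.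

Two bonds form, and none breaks. C5-C6 joins the carbon end of the chain to the chlorine-bearing alkyne carbon, and S9-C8 joins the sulfur end to the hydrogen-bearing alkyne carbon. C5-N2 is a triple bond in the nitrile sulfide and a ring bond in the product, where a localised drawing writes it as double. C6-C8 is likewise a triple bond in the alkyne and a ring bond in the product, also written as double in such a drawing.

The product `COC(=O)c1cccc(-[c:5]2[n:2][s:9][cH:8][c:6]2Cl)c1` holds a new five-membered ring of three carbons, one nitrogen and one sulfur, and it has no formal charges. In this ring C5 bears the benzene ring, C6 bears chlorine and C8 bears hydrogen.

Both barriers count from the separated molecules, at B3LYP-D3(BJ)/def2-SVP in the gas phase, with geometries and harmonic frequencies of that level; in this class two molecules meet at the saddle point. The energy that vibrations keep at absolute zero, the zero-point energy, differs between starting point and saddle point: that difference is added. 8.2 kcal/mol in electronic energy, 8.5 kcal/mol with zero-point energy: a correction of +0.3 kcal/mol. 337 reactions counted for the class: a median correction of +0.5 kcal/mol, four in five between +0.3 kcal/mol and +0.8 kcal/mol. A margin of 0.3 kcal/mol around the electronic barrier plus 0.5 kcal/mol took in at least four in five of these reactions: keep it for a further reaction. For this reaction the sum is 8.7 kcal/mol, the computed barrier 8.5 kcal/mol: a gap of 0.2 kcal/mol, inside the margin.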